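At the reactant end of the path stands the anion `COC(OC)c1c[c:8]2[o:1][n:3][c:2]([C:10](=[O:4])[O-:7])c2cc1F`, with every bond as drawn. It consists of a six-membered carbon ring fused to a five-membered ring that holds one nitrogen and one oxygen. The six-membered ring carries a fluorine and a dimethoxymethyl group, and neither group takes part in the change as drawn. In the five-membered ring, O1 is bonded to C8 and to N3, and N3 is bonded to C2. C2 bears the carboxylate group, whose carbon is C10 and whose oxygens are O4 and O7, with the formal negative charge drawn on O7. The labelled reaction sets out the whole change: `COC(OC)c1c[c:8]2c(cc1F)[c:2]([C:10](=[O:4])[O-:7])[n:3][o:1]2>>COC(OC)c1c[c:8]([O-:1])c([C:2]#[N:3])cc1F.[C:10](=[O:4])=[O:7]`. As drawn, from left to right, this step is a Kemp decarboxylation, in which a 1,2-benzisoxazole-3-carboxylate loses carbon dioxide as the N-O bond breaks, drawn as one step.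

Two bonds break, C10-C2 and N3-O1. One side of the drawing holds a single anion, and the other side holds two species, `COC(OC)c1c[c:8]([O-:1])c([C:2]#[N:3])cc1F` and `[O:4]=[C:10]=[O:7]`. In the first of these, C2 and N3 make up the cyano group, and O1, still attached to C8, carries the formal negative charge. The second is carbon dioxide, built from C10, O4 and O7. The five-membered ring is gone from the drawn product, while the six-membered ring keeps its fluorine and its dimethoxymethyl group.

What the drawings leave open is what the path itself has to tell: the place of the transition state, the height of the barrier, and the state of the two breaking bonds along the way. Two conventions apply to all that comes. The charges are IAO charges and the bond orders are of Wiberg's kind, in the IAO basis. Energies are given in electronic energy at B3LYP-D3(BJ)/ma-def2-SVP (with p functions on hydrogen) in a conductor-like polarizable continuum model of acetonitrile and a barrier is counted from the minimum at the reactant end of the path, unless something else is named; the geometries were optimised in that medium too. The path runs in one stage.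

Where on that path does the transition state lie? The transition state is reached at 56% of the stretch of the path in which the bonds change. The atoms to look at there are C10, C2, N3 and O1. 56% of the way along the stretch of the path in which the bonds change, the electronic energy at B3LYP-D3(BJ)/ma-def2-SVP (with p functions on hydrogen) in a conductor-like polarizable continuum model of acetonitrile lies 21.4 kcal/mol above the minimum at the reactant end of the path; C10-C2 measures 1.82 Å (bond order 0.49), N3-O1 measures 2.11 Å (0.36).

How far have the two breaking bonds come at that saddle point? Early or late is judged here by the bond orders: on average the two breaking bonds have come 57% of their way at the transition state (early under 40%, late over 60%), which makes it central; the place on the way, in per cent of the stretch, is a second measure.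

How high is the barrier? The calculation gives a 21.4 kcal/mol barrier above the minimum at the reactant end of the path, in electronic energy at B3LYP-D3(BJ)/ma-def2-SVP (with p functions on hydrogen) in a conductor-like polarizable continuum model of acetonitrile. Beside it stands a 29.3 kcal/mol barrier above the minimum at the reactant end of the path, in electronic energy at ωB97M-V/def2-TZVP//B3LYP-D3(BJ)/ma-def2-SVP (with p functions on hydrogen) in a conductor-like polarizable continuum model of acetonitrile.

The bonds to look at are C10-C2 and N3-O1. 100% of the way along the stretch of the path in which the bonds change, the electronic energy at B3LYP-D3(BJ)/ma-def2-SVP (with p functions on hydrogen) in a conductor-like polarizable continuum model of acetonitrile lies 5.3 kcal/mol above the minimum at the reactant end of the path; C10-C2 measures 2.29 Å (bond order 0.07), N3-O1 measures 2.51 Å (0.05). The point at 100% of that stretch is not the path's end: its energy stands 27.7 kcal/mol above the minimum at the product end of the path. The step has a reaction energy of -22.4 kcal/mol between the minima at the two ends of the path, in electronic energy at B3LYP-D3(BJ)/ma-def2-SVP (with p functions on hydrogen) in a conductor-like polarizable continuum model of acetonitrile.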